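A methyl group sits on a reacting atom in each of the two molecules on the left of `C[CH:6]=[N+:1]=[N-:5].C/[N:2]=[CH:8]/CC(F)F>>C[C@@H:6]1[N:1]=[N:5][N:2](C)[C@@H:8]1CC(F)F`. In the diazo compound `C[CH:6]=[N+:1]=[N-:5]`, the carbon C6 carries that methyl group and one hydrogen and is bonded to N1, which bears a formal positive charge; the terminal nitrogen N5 bears a formal negative charge. In the imine `C/[N:2]=[CH:8]/CC(F)F`, the methyl group stands on the nitrogen N2, and the carbon C8 carries one hydrogen and a methylene group that leads on to a difluoromethyl end. The step drawn here, read from left to right, is a 1,3-dipolar cycloaddition of a diazo compound to an imine. On the right stands `C[C@@H:6]1[N:1]=[N:5][N:2](C)[C@@H:8]1CC(F)F`, one neutral molecule with a ring of five atoms, three of them nitrogen and two carbon, running C6, N1, N5, N2, C8. The new bonds are C6-C8, between the diazo carbon and the imine carbon, and N5-N2, between the terminal diazo nitrogen and the imine nitrogen. C6-N1 drops to a single bond, and C8-N2 drops to a single bond. No pair of atoms bonded on the left comes apart on the right. The formal charges on N1 and N5 are gone from the product. C6 and C8 are drawn as stereocentres in the product, adjacent in the ring. The energies are electronic, in the gas phase; a reaction energy is the difference between the separate, relaxed molecules of the two sides; both levels are run on one set of geometries, from B3LYP-D3(BJ)/def2-SVP. This step's reaction energy is -26.7 kcal/mol at M06-2X/def2-TZVP and -30.1 kcal/mol at ωB97M-V/def2-TZVP; that is a shift of -3.4 kcal/mol. Within the class, over 68 counted steps, the shift has a median of -3.7 kcal/mol, eight of ten from -4.2 kcal/mol to -2.9 kcal/mol; among those counted, this step lies inside that span. For a further step of this class, take 3.7 kcal/mol off its reaction energy at M06-2X/def2-TZVP to estimate the one at ωB97M-V/def2-TZVP; the margin is 0.8 kcal/mol (how far the span above reaches from its median); the margin is on the shift between the two levels alone, not on how accurate either level is. Applied to this step, the rule turns -26.7 kcal/mol into -30.4 kcal/mol (less 3.7 kcal/mol), where ωB97M-V/def2-TZVP gives -30.1 kcal/mol, 0.3 kcal/mol away, inside the margin.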